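`[N:1]1([CH2:2][CH2:5][N:4]([CH2:3][CH2:6]1)[CH3:8])[C@@H:7](O)COc1c(c(c(Br)c2CC(C)(C)Oc12)Br)Br`

Start with the saturated ring at the end of the side chain, the ring C5-C2-N1-C6-C3-N4, and find its two nitrogens facing each other across it. Here is the whole molecule: `[N:1]1([CH2:2][CH2:5][N:4]([CH2:3][CH2:6]1)[CH3:8])[C@@H:7](O)COc1c(c(c(Br)c2CC(C)(C)Oc12)Br)Br`. The motion is a piperazine ring passing out of its chair. Now read the ring atom by atom. C2 and C5 form one bridge of two methylene carbons between the nitrogens, and C6 and C3 form the other. Each nitrogen has three bonds, two inside the ring and one outside it.

N1 carries C7, a stereocentre that also holds a hydroxyl group. From C7 a methylene carbon leads to an ether oxygen, and that oxygen sits on a benzene ring. Beside the ether oxygen you find three bromines on neighbouring ring positions, and the last two positions are shared with a fused five-membered ring containing an oxygen and a carbon with two methyl groups. N4 carries the methyl group C8. The origin of both geometries and energies is a neural network potential, OrbMol v2.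

The drawing gives you the bonds and leaves the shape open, so put your questions to it. Which way do C7 and C8 point at the outset? C7 on N1 is equatorial and C8 on N4 is axial in the starting chair. Does that axial methyl tell you this is the better of the two chairs? A chair with an axial group need not be the lower of the ring's two chairs. Where does the ring go from there? A chair stands at the start and a twist-boat at the end. How much pucker does it carry along the way? The total pucker of the ring reads 0.58 Å at the top, against 0.55 Å in the chair and 0.75 Å in the twist-boat. What does N1, the atom holding the side chain, do meanwhile? The sum of the three bond angles at N1 moves from about 340° through 359° at the top to about 345°.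

And what does the climb cost?

The measure is gas-phase electronic energy, from the starting form. The ring pays an 11.7 kcal/mol barrier. The path started from one initial conformer. Where does the twist-boat sit on this scale? The step ends 5.9 kcal/mol above its start. The potential approximates ωB97M-V in def2-TZVPD. The twist-boat keeps the ring behind a barrier of 5.8 kcal/mol for the way back. The step ends before the opposite chair, which was not computed.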